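I start at the reactant end, with every bond as the left side draws it. Here is the step: `C=C[N:3]=[N+:4]=[N-:5].C/[CH:7]=[CH:9]\C1OCCO1>>C=C[N:3]1[N:4]=[N:5][C@H:9](C2OCCO2)[C@@H:7]1C`. The step drawn here, read from left to right, is a 1,3-dipolar cycloaddition of an azide to an alkene.

I read the azide. `C=C[N:3]=[N+:4]=[N-:5]` is a chain of three nitrogens. N3 carries the vinyl group. N3 is double-bonded to N4. N4 is double-bonded to N5. N4 has a formal plus charge and N5 a formal minus charge. That chain is my three-atom unit.

Now the alkene. `C/[CH:7]=[CH:9]\C1OCCO1` has a double bond from C7 to C9. C7 carries a methyl group. C9 carries a dioxolane ring. Each alkene carbon also holds a hydrogen.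

Now I pair the ends. The right side links N3 to C7 and N5 to C9. So N3-C7 forms. N5-C9 forms. I commit to those two new bonds. C7-C9 drops to a single bond. N3-N4 drops to a single bond. N4 stays between N3 and N5. The vinyl group stays on N3, the methyl group on C7, the dioxolane ring on C9. I check the right side: `C=CN1N=N[C@H](C2OCCO2)[C@@H]1C`. Its new ring has five atoms, three of them nitrogen.

The drawing ends there. The rest needs numbers. I fix my terms. By bond order is meant the Wiberg bond order in the IAO basis. Here the level is B3LYP-D3(BJ)/def2-SVP in the gas phase, energies are told in electronic energy and a barrier is measured from the complex of the two partners, save where something else is named.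

Now the path. I put my eye on N3-C7 and N5-C9. 2% of the way along the stretch of the path in which the bonds change, the electronic energy at B3LYP-D3(BJ)/def2-SVP in the gas phase lies 11.4 kcal/mol above the complex of the two partners; N3-C7 measures 2.54 Å (bond order 0.06), N5-C9 measures 2.62 Å (0.05).

Where does the transition state for N3-C7 and N5-C9 lie? The transition state lies at 42% of the stretch of the path in which the bonds change.

How high is the barrier to joining N3 to C7 and N5 to C9? The calculation gives a barrier of 19.6 kcal/mol in electronic energy above the complex of the two partners at B3LYP-D3(BJ)/def2-SVP in the gas phase. A second level of theory gives a barrier of 24.1 kcal/mol in electronic energy above the complex of the two partners at ωB97M-V/def2-TZVP//B3LYP-D3(BJ)/def2-SVP in the gas phase.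

Is the transition state for N3-C7 and N5-C9 early or late? Early or late is judged here by the bond orders: on average the two forming bonds have come 33% of their way at the transition state (early under 40%, late over 60%), which makes it early; the place on the way, in per cent of the stretch, is a second measure. The path runs in one stage.

I read N3-C7 and N5-C9 once more. 100% of the way along the stretch of the path in which the bonds change, the electronic energy at B3LYP-D3(BJ)/def2-SVP in the gas phase lies 15.1 kcal/mol below the complex of the two partners; N3-C7 measures 1.61 Å (bond order 0.88), N5-C9 measures 1.52 Å (0.96). The point at 100% of that stretch is not the path's end: its energy stands 8.1 kcal/mol above the minimum at the product end of the path. The drawn step has a -23.2 kcal/mol reaction energy in electronic energy between the minima at the two ends of the path at B3LYP-D3(BJ)/def2-SVP in the gas phase.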